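On the alkyne `FC(F)C[C:6]#[CH:3]`, the terminal carbon C3 carries one hydrogen, and the inner carbon C6 carries a methylene group. That methylene is joined to a carbon with two fluorines and one hydrogen. No carbon of the triple bond carries a fluorine. The partner, `Cl[B:5](Cl)[Cl:4]`, is boron trichloride: B5 carries three chlorines, one of them labelled Cl4. Both molecules are neutral as drawn, and so is the product, with no formal charge on any atom. The step as drawn is `FC(F)C[C:6]#[CH:3].Cl[B:5](Cl)[Cl:4]>>FC(F)C/[C:6](=[CH:3]/[B:5](Cl)Cl)[Cl:4]`. The step drawn here, read from left to right, is a haloboration of an alkyne, boron and the halogen adding to one side over four centres. Here the four centres are C3, C6, B5 and Cl4. Two bonds form, C3-B5 and C6-Cl4, and one breaks, B5-Cl4. Boron goes to the alkyne end that carries hydrogen, and chlorine goes to the end that carries the methylene. Cl4 changes partner, from B5 to C6, in the same step. C3-C6 is drawn triple in the alkyne and double in the product. In the product, C3 bears its hydrogen and a boron with two chlorines, while C6 bears Cl4 and the methylene. The two barriers are taken from the separated molecules; one level serves throughout, B3LYP-D3(BJ)/def2-SVP, for geometries and harmonic frequencies too; free energies are for ideal gases at 1 atm each, 298.15 K; in this class two molecules meet at the saddle point. Zero-point energy, thermal enthalpy and entropy all change on the way up; the first two changes, and minus the temperature times the third, make the electronic barrier a free energy of activation. +12.0 kcal/mol: that is the correction of this step, whose barrier is 9.8 kcal/mol in electronic energy and 21.8 kcal/mol in free energy. At the saddle point the two partners travel and tumble as one body; the free motion that is lost shows in the entropy term, +12.0 kcal/mol by itself. Four in five of 59 counted steps of the class show a correction from +10.4 kcal/mol to +13.9 kcal/mol, median +12.3 kcal/mol; this step's correction lies inside that range. A margin of 1.9 kcal/mol around the electronic barrier plus 12.3 kcal/mol took in at least four in five of these steps: keep it for a further step. Here: 22.1 kcal/mol by the sum, 21.8 kcal/mol by the calculation: 0.3 kcal/mol apart, inside the margin.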